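How high is the barrier of the step `C[N:8](C)C.CC[S@@+:7](C)[CH3:3]>>C[N+:8](C)(C)[CH3:3].CC[S:7]C`, and on which choices does the quoted number depend?

On the left, N8 carries three methyl groups and no charge. S7 carries a formal positive charge and three groups: an ethyl group, a methyl group that stays, and the methyl group C3. On the right, C3 is bonded to N8, which carries four methyl groups and the positive charge, and S7 is neutral and keeps its ethyl and methyl groups. N8-C3 forms and C3-S7 breaks. The step drawn here, read from left to right, is a bimolecular transfer of an alkyl group from an onium salt to an amine.

From the structures one would expect N8 to arrive at C3 as S7 leaves, in one motion. The forecaster reasoned that the positive charge should simply pass from sulfur to nitrogen. It argued that a methyl carbon should be the least hindered target. The forecaster judged that the sulfur-carbon bond should be weak and that the neutral sulfide should be a good leaving group. It expected a barrier typical of a neutral amine attacking a sulfonium centre in a polar medium. For the energy of the step, the forecaster reasoned that the new nitrogen-carbon bond should be stronger than the sulfur-carbon bond it replaces. It also thought that nitrogen should be the stronger donor toward the methyl group, so the forecaster concluded that the step should run downhill. Sulfur should carry the charge somewhat more comfortably, and that was expected to offset a little of the gain.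

For the energies below, unless something else is named, barriers are counted from the separated molecules and given in electronic energy, in a conductor-like polarizable continuum model of acetonitrile, at ωB97M-V/def2-TZVP//B3LYP-D3(BJ)/ma-def2-SVP (with p functions on hydrogen); the geometries were optimised in that medium too. The calculation gives the step a barrier that comes to 17.0 kcal/mol above the separated molecules, in electronic energy at ωB97M-V/def2-TZVP//B3LYP-D3(BJ)/ma-def2-SVP (with p functions on hydrogen) in a conductor-like polarizable continuum model of acetonitrile. As to this height, the blind forecast of 22.0 kcal/mol for the barrier in electronic energy above the separated molecules at ωB97M-V/def2-TZVP//B3LYP-D3(BJ)/ma-def2-SVP (with p functions on hydrogen) in a conductor-like polarizable continuum model of acetonitrile lies 5.0 kcal/mol over the calculated value.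

The same saddle point can be quoted in several kinds of energy. With zero-point energy included, the step has a barrier that comes to 17.9 kcal/mol above the separated molecules, in electronic energy with zero-point energy at ωB97M-V/def2-TZVP//B3LYP-D3(BJ)/ma-def2-SVP (with p functions on hydrogen) in a conductor-like polarizable continuum model of acetonitrile.

The next quantity is the heat taken up at constant pressure in going from the starting molecules to the saddle point.

As an enthalpy, the step shows a barrier that comes to 18.1 kcal/mol above the separated molecules, in enthalpy at ωB97M-V/def2-TZVP//B3LYP-D3(BJ)/ma-def2-SVP (with p functions on hydrogen) in a conductor-like polarizable continuum model of acetonitrile. Free energy comes next, with a barrier that comes to 27.7 kcal/mol above the separated molecules, in free energy (harmonic, 1 atm) at ωB97M-V/def2-TZVP//B3LYP-D3(BJ)/ma-def2-SVP (with p functions on hydrogen) in a conductor-like polarizable continuum model of acetonitrile. The treatment of the low modes enters with a barrier that comes to 29.0 kcal/mol above the separated molecules, in free energy (low modes after Grimme, 1 atm) at ωB97M-V/def2-TZVP//B3LYP-D3(BJ)/ma-def2-SVP (with p functions on hydrogen) in a conductor-like polarizable continuum model of acetonitrile. The standard state is the remaining choice. The harmonic treatment then gives a barrier that comes to 25.8 kcal/mol above the separated molecules, in free energy (harmonic, 1 M) at ωB97M-V/def2-TZVP//B3LYP-D3(BJ)/ma-def2-SVP (with p functions on hydrogen) in a conductor-like polarizable continuum model of acetonitrile. The low-mode treatment gives a barrier that comes to 27.1 kcal/mol above the separated molecules, in free energy (low modes after Grimme, 1 M) at ωB97M-V/def2-TZVP//B3LYP-D3(BJ)/ma-def2-SVP (with p functions on hydrogen) in a conductor-like polarizable continuum model of acetonitrile.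

So far every count has begun at the separated molecules. The two partners also form a complex at the reactant end of the path, and that minimum is a starting point of its own. From this minimum the calculation finds a barrier that comes to 19.0 kcal/mol above the complex of the two partners, in electronic energy at ωB97M-V/def2-TZVP//B3LYP-D3(BJ)/ma-def2-SVP (with p functions on hydrogen) in a conductor-like polarizable continuum model of acetonitrile. The free-energy count from the same minimum comes to a barrier that comes to 20.4 kcal/mol above the complex of the two partners, in free energy (low modes after Grimme, 1 M) at ωB97M-V/def2-TZVP//B3LYP-D3(BJ)/ma-def2-SVP (with p functions on hydrogen) in a conductor-like polarizable continuum model of acetonitrile.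

How far apart do the two zeros lie? Counted from the complex of the two partners the barrier in electronic energy at B3LYP-D3(BJ)/ma-def2-SVP (with p functions on hydrogen) in a conductor-like polarizable continuum model of acetonitrile is 2.5 kcal/mol higher than counted from the separated molecules. One caution: in a basis of this size each partner borrows the other's basis functions once the two are close, which lowers the complex and the transition state by a few kcal/mol against the separated molecules (basis-set superposition).

Where does the step lead? The computed step has a reaction energy that comes to -17.8 kcal/mol between the separate, relaxed molecules of the two sides, in electronic energy at ωB97M-V/def2-TZVP//B3LYP-D3(BJ)/ma-def2-SVP (with p functions on hydrogen) in a conductor-like polarizable continuum model of acetonitrile. The blind forecast of -14.0 kcal/mol for the reaction energy in electronic energy between the separate, relaxed molecules of the two sides at ωB97M-V/def2-TZVP//B3LYP-D3(BJ)/ma-def2-SVP (with p functions on hydrogen) in a conductor-like polarizable continuum model of acetonitrile lies 3.8 kcal/mol over the calculated value. The path has a reaction energy that comes to -17.9 kcal/mol between the minima at the two ends of the path, in electronic energy at ωB97M-V/def2-TZVP//B3LYP-D3(BJ)/ma-def2-SVP (with p functions on hydrogen) in a conductor-like polarizable continuum model of acetonitrile. Its end points also show a reaction energy that comes to -19.9 kcal/mol between the minima at the two ends of the path, in electronic energy at B3LYP-D3(BJ)/ma-def2-SVP (with p functions on hydrogen) in a conductor-like polarizable continuum model of acetonitrile.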